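The drawing comes before anything else: `F[C:4][F:1].CC[C:9]#[C:5]c1cccc(Cl)c1>>CC[C:9]1=[C:5](c2cccc(Cl)c2)[C@:4]1(F)[F:1]`. The forecaster thought at once of the two fluorines on C4. They should push electrons into the empty orbital of that carbon, and that donation should leave a tamed, selective electrophile. The forecaster reasoned that such a carbene would have to pay a real barrier to attack anything. A triple bond should also be a weaker nucleophile than a double bond, though the ethyl group was expected to help. The forecaster assumed a further price for lining up the two molecules.

In the drawing C5 bears the aryl ring with its chlorine, and C9 bears the ethyl group. Two bonds must form from C4, one to each of these carbons. The ring in the drawn product has three members.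

The forecaster argued that the approach should be lopsided. The empty orbital of the carbene should draw on the pi electrons, and positive charge should then gather on the alkyne carbon whose group can carry it. The aryl ring on C5 was expected to spread that charge better than the ethyl group on C9 could, even with the chlorine weakening it slightly. C4 should therefore sit closer to C9, and the C4-C5 distance should stay considerably longer.

The forecaster judged the step strongly downhill, since two strong single bonds would replace one pi bond and the high energy of the carbene would be discharged. That should put the transition state early, with the triple bond hardly stretched and both new bonds still long.

The step drawn here, read from left to right, is an addition of a singlet carbene to an alkyne (a cyclopropene forms). Partner A is `F[C:4][F:1]`, which bears F1 and C4, and partner B is `CC[C:9]#[C:5]c1cccc(Cl)c1`, which bears C5 and C9. The path runs in one stage.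

The saddle point on that path has a single imaginary frequency of 325i cm-1. Its optimised structure has C4-C9 at 2.04 Å at the transition state, and the forecast of 2.20 Å for C4-C9 is 0.16 Å longer than the calculated value. At the aryl-bearing carbon the same structure has C4-C5 at 2.50 Å, and the forecast of 2.70 Å for C4-C5 is 0.20 Å longer than the calculated value. For scale, the ring in the product has C4-C9 at 1.45 Å at the product end of the path and C4-C5 at 1.45 Å. In the motion across the saddle, of the stretching of the two forming bonds in the imaginary mode, C4-C9 makes up 82%.

Next comes the bonding itself, and here charges are IAO charges and bond orders are Wiberg bond orders in the IAO basis, at B3LYP-D3(BJ)/def2-SVP. The saddle point has a bond order of 0.35 for C4-C9 at the transition state and a bond order of 0.24 for C4-C5. Between C5 and C9 the drawing goes from triple to double, and the saddle point has a bond order of 2.40 for C9-C5. C4-C9 stands at 33% of its change in bond order, and C4-C5 stands at 22% of its change in bond order. On average the two forming bonds stand at 27% of their change in bond order. The calculation also gives a synchronicity of 0.80 at the transition state. Along the path C4-C5 lags behind C4-C9. The blind forecast that the transition state would be early holds: this is an early transition state.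

Now the electrons. The gap from the HOMO of partner B to the LUMO of partner A at B3LYP-D3(BJ)/def2-SVP, 4.0 eV, is smaller than the gap from the HOMO of partner A to the LUMO of partner B at B3LYP-D3(BJ)/def2-SVP, 7.1 eV. Turning to charge, partner B has given up 0.14 e of charge at the transition state, and partner A has taken up 0.14 e of charge at the transition state.

What remains is the cost of the step, and energies are given in free energy (low modes after Grimme, 1 M) at ωB97M-V/def2-TZVP//B3LYP-D3(BJ)/def2-SVP in the gas phase, unless something else is named, and a barrier is counted from the complex of the two partners. Bending the two partners into shape takes energy, and the electronic distortion energy of partner A at B3LYP-D3(BJ)/def2-SVP in the gas phase, 0.7 kcal/mol, is smaller than that of partner B, 5.7 kcal/mol. Once they are in that shape, the calculation has an electronic interaction energy of -7.3 kcal/mol between the two distorted partners at the transition state at B3LYP-D3(BJ)/def2-SVP in the gas phase. Over the whole step it gives a reaction energy of -43.1 kcal/mol in free energy (low modes after Grimme, 1 M) between the minima at the two ends of the path at ωB97M-V/def2-TZVP//B3LYP-D3(BJ)/def2-SVP in the gas phase.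

That leaves the height of the saddle point. The barrier in free energy (low modes after Grimme, 1 M) above the complex of the two partners in the gas phase, always with the saddle point and the minima on both sides as optimised at B3LYP-D3(BJ)/def2-SVP, comes to 6.3 kcal/mol at B3LYP-D3(BJ)/def2-SVP, 5.9 kcal/mol at B3LYP-D3(BJ)/def2-TZVP, 8.6 kcal/mol at M06-2X/def2-TZVP, 4.9 kcal/mol at PBE0-D3(BJ)/def2-SVP and 10.1 kcal/mol at ωB97M-V/def2-TZVP. The blind forecast of 15.0 kcal/mol for the barrier in free energy (low modes after Grimme, 1 M) above the complex of the two partners at ωB97M-V/def2-TZVP//B3LYP-D3(BJ)/def2-SVP in the gas phase lies 4.9 kcal/mol over the calculated value.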